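Question: which bonds have to be made and broken in `CC(C)(C)[C:4](=[CH2:8])[CH2:6][Se@@:1](C)=[O:3]>>CC(C)(C)[C:4]([CH2:8][O:3][Se:1]C)=[CH2:6]`?

C8-O3 has to be made and C6-Se1 has to be broken. The step drawn here, read from left to right, is a [2,3]-sigmatropic rearrangement of an allylic sulfoxide or selenoxide (the Mislow-Evans type). The reactant, `[CH2:8]=[C:4]([CH2:6][Se@@:1](C)=[O:3])C(C)(C)C`, is an allylic selenoxide: Se1 carries a methyl group and O3, is drawn with a defined configuration, and is joined through the methylene carbon C6 to C4. C4 bears a tert-butyl group and a double bond to the methylene end C8. In the product, `[CH2:6]=[C:4]([CH2:8][O:3][Se:1]C)C(C)(C)C`, O3 links C8 to Se1. C4-C6 rises to a double bond, and C8-C4 drops to a single bond. Se1-O3 also drops to a single bond. With C6 gone, the selenium has two neighbours, the methyl carbon and O3, and the product is drawn with no configuration there. C6 is now the methylene end of the double bond, and C8 is a methylene carbon bonded to oxygen. At the saddle point, the reacting atoms Se1, O3, C8, C4 and C6 form a ring of five atoms.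

Nothing was optimised in a solvent model: the gas-phase geometries are kept, and the energy in such a model is computed on them as they are; all barriers rest on electronic energies from B3LYP-D3(BJ)/def2-SVP; as its zero a barrier has the reactant at its lowest located minimum. This step's barrier is 9.2 kcal/mol in the gas phase and 11.0 kcal/mol in a conductor-like polarizable continuum model of toluene: the change of medium shifts the barrier by +1.8 kcal/mol. Looking at all 157 counted steps of this class, the same change of medium shifts the barrier by +1.5 kcal/mol in the median, and by +1.0 kcal/mol to +1.8 kcal/mol in eight of ten; this step, itself counted, lies at the upper edge of that span. With a further step of the class in view, the barrier in the conductor-like model of toluene is estimated as the one in the gas phase plus 1.5 kcal/mol; the margin that goes with the estimate is 0.5 kcal/mol (so far does the span reach from its median); the margin tells how well the one medium's barrier can stand in for the other's, nothing on the continuum model's accuracy. Carried out on this step, the rule gives 9.2 kcal/mol plus 1.5 kcal/mol, that is 10.7 kcal/mol, and the calculation in the conductor-like model of toluene has 11.0 kcal/mol; the two lie 0.3 kcal/mol apart, inside the margin; the barrier in the gas phase, left as it is, lies 1.8 kcal/mol from the value computed in the conductor-like model of toluene.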